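The bonds that have to be made and broken are named by the atom labels of the reaction `N[C:6](N(O)O[CH2:3][OH:9])=[O:7]>>N[CH:6](N(O)O[CH:3]=[O:9])[OH:7]`. A carbon-hydrogen bond forms, a hydrogen-oxygen bond forms, a carbon-hydrogen bond breaks, a hydrogen-oxygen bond breaks, a carbon-oxygen single bond becomes a double bond and a carbon-oxygen double bond becomes a single bond: this step and the other members of its class, steps that start from one molecule, taken from two public data sets and computed anew, share this pattern of bonds. For the class it counts which bonds change and which of them share an atom, nothing else in the molecule; no member has more than 10 non-hydrogen atoms. The reactant is an open-chain molecule. C6 is a carbonyl carbon: it is double-bonded to O7 and bears an amino group and a nitrogen. That nitrogen carries a hydroxy group and an oxygen, and this oxygen links it to C3. C3 is a methylene carbon with two hydrogens, H3 among them, and a hydroxy group made up of O9 and H9. C6-H3 and O7-H9 form, while C3-H3 and O9-H9 break: two hydrogens pass from the C3 end of the molecule to the C6 end. C3-O9 rises to a double bond and C6-O7 drops to a single bond. At the saddle point C3, H3, C6, O7, H9 and O9 form a ring of six atoms. In the product C6 is a saturated carbon that bears the former H3 and a new hydroxy group of O7 and the former H9 beside its amino group and nitrogen, and C3 is a formyl carbon, double-bonded to O9. Electronic energies in the gas phase, barriers from the minimum at the reactant end of the path; both levels on geometries from B3LYP-D3(BJ)/def2-SVP. This step's barrier reads 47.2 kcal/mol at B3LYP-D3(BJ)/def2-SVP and 50.4 kcal/mol at ωB97M-V/def2-TZVP, a move by +3.2 kcal/mol. Eight of ten of the 80 steps of its class computed alike show a move between +1.9 kcal/mol and +5.4 kcal/mol, with a median of +3.2 kcal/mol: this step lies inside that span. For a next step computed alike expect the barrier at ωB97M-V/def2-TZVP within 2.2 kcal/mol of its barrier at B3LYP-D3(BJ)/def2-SVP plus the class's median: of the steps counted, eight of ten or more bear that out. With nothing added this step's barriers at B3LYP-D3(BJ)/def2-SVP and at ωB97M-V/def2-TZVP lie 3.2 kcal/mol apart; adding the median gives 50.4 kcal/mol and leaves 0.0 kcal/mol: within the allowance. This step belongs to the 80 steps counted.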